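Which bonds have to be made and broken in `COC[C@H:1]1[CH:5]=[N:8][CH2:4]1>>COC/[CH:1]=[CH:5]/[N:8]=[CH2:4]`? C1-C4 breaks. C1-C5 rises to a double bond. N8-C4 rises to a double bond. C5-N8 drops to a single bond. That is the whole list, and you can read it off by comparing the two sides atom by atom. Notice what is missing: no pair of atoms gets joined that was not joined already.

Now look at the left side alone, `COC[C@H:1]1[CH:5]=[N:8][CH2:4]1`. What kind of skeleton is it? A four-membered ring of three carbons and one nitrogen. Walk round it: C1 is bonded to C5, C5 is doubly bonded to N8, N8 is bonded to C4, and C4 is bonded back to C1. C1 carries one hydrogen and the methoxymethyl group, and the drawing gives it a defined configuration. C5 carries one hydrogen, C4 carries two and N8 carries none. Where does the methoxymethyl group go? It stays on C1, and its own atoms keep all their bonds.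

Then the right side, `[CH2:4]=[N:8]/[CH:5]=[CH:1]/COC`. Cut the ring at C1-C4 and you have an open chain of four atoms in the order C1, C5, N8, C4. How many double bonds do you count? One on the left, two on the right, with one at each end of the chain and the single bond between C5 and N8 in the middle. C4 is now a methylene end, doubly bonded to N8. No hydrogen changes its atom. The product is drawn as the trans isomer about C1-C5, with the methoxymethyl group and N8 on opposite sides. C1 is no longer a stereocentre in the product.

How high is the pass from the ring to the open chain?

Energies are electronic, at B3LYP-D3(BJ)/def2-SVP; the barrier is counted from the minimum at the reactant end of the path; each number in a solvent rests on single points at the gas-phase geometries and is set against the gas phase; 0.5 kcal/mol or less counts as about the same. For this ring opening the calculation gives a barrier of 31.8 kcal/mol in the gas phase. With the conductor-like model, acetonitrile raises the barrier by 0.3 kcal/mol; toluene raises it by 0.2 kcal/mol: both count as about the same as in the gas phase. With SMD, acetonitrile raises the barrier by 1.3 kcal/mol; toluene raises it by 1.0 kcal/mol. Between the conductor-like model and SMD the barrier differs most for acetonitrile: by 1.0 kcal/mol, SMD's being the higher. Charges are IAO charges. The labelled atoms are C1, the ring carbon bearing the methoxymethyl group, C5, the ring carbon doubly bonded to N8, N8, the ring nitrogen, and C4, the ring methylene carbon; C1-C4 breaks, C1-C5 and N8-C4 rise to double bonds, and C5-N8 drops to a single bond. At the transition state the labelled atoms bear about as much charge, signs aside, as at the reactant end of the path. In every 100 steps computed alike whose labelled atoms bear about as much charge, signs aside, at the transition state, acetonitrile in the conductor-like model lowers the barrier in 48, raises it in 17 and leaves it about the same in 35: this step belongs to the 35 with about the same barrier; in SMD acetonitrile raises this step's barrier.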